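`CC(=O)[C:9]#[N+:2][O-:3].CO[C@H](C)[CH:1]=[O:5]`

C9-O5 and O3-C1 are the bonds to be made in `CC(=O)[C:9]#[N+:2][O-:3].CO[C@H](C)[CH:1]=[O:5]>>CO[C@H](C)[C@H:1]1[O:3][N:2]=[C:9](C(C)=O)[O:5]1`, but which bonds give way, and what does each reacting atom end up bearing?

The step drawn here, read from left to right, is a 1,3-dipolar cycloaddition of a nitrile oxide to a carbonyl group.

Let us take the molecules one at a time. The nitrile oxide `CC(=O)[C:9]#[N+:2][O-:3]` offers a chain of three reacting atoms: C9 is joined to N2 by a triple bond, and N2 is joined to O3 by a single bond. Formal charges stand on this chain, plus on N2 and minus on O3. C9 also carries an acetyl group, and the ketone carbonyl of that group stays out of the bond changes.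

The partner `CO[C@H](C)[CH:1]=[O:5]` is an aldehyde. Its carbonyl group is C1 double-bonded to O5. C1 carries one hydrogen and a stereocentre that holds a methoxy group, a methyl group and a hydrogen.

Now the changes. Two bonds form, C9-O5 and O3-C1, and none breaks as drawn. C9-N2 drops to a double bond, and O5-C1 drops to a single bond. N2-O3 is drawn as a single bond on both sides.

At the saddle point, the reacting atoms form a ring of five atoms.

The new ring of `CO[C@H](C)[C@H:1]1[O:3][N:2]=[C:9](C(C)=O)[O:5]1` runs through C1, O3, N2, C9 and O5, and the formal charges are gone from N2 and O3. C1 now bears O3, O5, a hydrogen and the methoxy-bearing carbon, which makes it a further stereocentre as drawn. C9 bears O5, the double bond to N2 and the acetyl group.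

On geometries from B3LYP-D3(BJ)/def2-SVP throughout: electronic energies in the gas phase, with barriers from the separated molecules.

At B3LYP/def2-SVP this step's barrier is 15.3 kcal/mol, at B3LYP-D3(BJ)/def2-SVP 8.6 kcal/mol: a move by -6.7 kcal/mol.

Its class, 47 steps computed alike, has a median of -5.5 kcal/mol for that change, with eight of ten from -6.6 kcal/mol to -4.8 kcal/mol: this step lies under the lower end of that span.

What to allow for on a next step of this class computed alike: 1.1 kcal/mol around the barrier at B3LYP/def2-SVP with the class's median added, as in eight of ten or more of these steps.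

On this step itself 15.3 kcal/mol with the median added gives 9.8 kcal/mol, 1.2 kcal/mol from the 8.6 kcal/mol at B3LYP-D3(BJ)/def2-SVP: outside that allowance; without the median added the miss is 6.7 kcal/mol; this step is one of the 47 steps counted.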